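What does it cost to close this ring?

The step as drawn: `c1(OC[CH:6]=[CH2:1])c(ccc([c:2]1)-c1c(n[nH]n1)-c1cc(c(OC)c(c1)OC)OC)OC>>COc1ccc(-c2n[nH]nc2-c2cc(OC)c(OC)c(OC)c2)[c:2]2[CH2:1][CH:6]COc12`.

As drawn, the step is an attack of an aryl radical on an allyl group that closes a six-membered ring.

Reading the labels: C2 is the radical carbon of the aryl ring. It carries no hydrogen and sits between two ring carbons, one bearing the triazole ring, the other bearing the ether oxygen of the allyl group. That oxygen is joined to a methylene, the methylene to C6, and C6 to the terminal methylene carbon C1. The neighbouring carbon of the triazole carries a trimethoxyphenyl group.

Bookkeeping: one new bond forms, C1-C2. No bond breaks as drawn. C1-C6 drops to a single bond, and the drawn product has its radical centre on C6, in a new ring fused to the aryl ring.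

Open points for the geometry: how close do C1 and C2 have to come at the transition state, and has the alkene bond moved at all there? The reference for the alkene is C1-C6 measuring 1.32 Å at the reactant end. The closing contact has a C1-C2 separation of 2.35 Å in the transition state, alongside C1-C6 measuring 1.34 Å at the transition state. For comparison, the finished ring has a C1-C2 separation of 1.51 Å at the end of the path, with a C1-C6 distance of 1.48 Å in the path's last minimum.

Now the height of the climb. Note to self on conventions: gas-phase free energy (low modes after Grimme, 1 atm and 298 K) is meant, counted from the minimum on the reactant side. Behind coordinates and energies stands OrbMol v2, which is a neural network potential. The closure carries a 7.5 kcal/mol barrier. A single starting conformer stands behind the barrier.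

And where does the step stop on the energy scale? The calculation assigns it a -36.2 kcal/mol reaction energy from one end of the path to the other. The potential approximates ωB97M-V with def2-TZVPD.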